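`O=[C:2]=[CH:7]F.C1CC1[CH:6]=[O:1]>>O=[C:2]1[C@H:7](F)[C@@H:6](C2CC2)[O:1]1` and `O=[C:2]=[CH:7]F.C[CH:6]=[O:1]>>C[C@@H:6]1[C@@H:7](F)[C:2](=O)[O:1]1`.

Taken from left to right as drawn, the one reaction is a [2+2] cycloaddition of a ketene with a carbonyl compound to a beta-lactone and so is the other.

The single change between the two structures is the group on C6: a cyclopropyl group in the cyclopropyl member, a methyl group in the methyl member. Each left-hand side holds two molecules: a ketene, with C2 double-bonded to C7 and a fluorine on C7, and a carbonyl compound, with C6 double-bonded to O1. Each right-hand side holds one molecule, a beta-lactone with a four-membered ring. In both members the right-hand side has two bonds that the left-hand side has not, C7-C6 and C2-O1. C7-C2 drops to a single bond, and C6-O1 drops to a single bond. The changed group stands directly on C6, an atom whose bonds change: on the left-hand side C6 is the carbonyl carbon, and on the right-hand side it is a ring carbon between O1 and C7.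

Reaction energies are ranked with their signs, the more negative being the lower, and not ranked at 1.0 kcal/mol or less apart; the reaction energies compared are electronic ones, for the gas phase; a reaction energy is, for both members, the difference between the separate, relaxed molecules of the two sides, left-hand side subtracted from right-hand side; structures are not part of the comparison: reactants and products are those optimised at B3LYP-D3(BJ)/def2-SVP for both levels.

The cyclopropyl member's reaction energy at B3LYP-D3(BJ)/def2-SVP amounts to -41.4 kcal/mol, the methyl member's to -44.1 kcal/mol; the methyl member's reaction energy is the lower of the two, by 2.7 kcal/mol.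

For the reaction energy at B3LYP-D3(BJ)/def2-TZVP the calculation returns -35.6 kcal/mol for the cyclopropyl member and -38.6 kcal/mol for the methyl member: the methyl member is lower in reaction energy by 3.0 kcal/mol.

The methyl member's reaction energy less the cyclopropyl member's equals the energy of an exchange on paper, in which the methyl member's reaction runs forwards and the cyclopropyl member's backwards.

The cyclopropyl member's reaction energy shifts by +5.8 kcal/mol between B3LYP-D3(BJ)/def2-SVP and B3LYP-D3(BJ)/def2-TZVP; the methyl member's shifts by +5.5 kcal/mol; the difference reads -2.7 kcal/mol at B3LYP-D3(BJ)/def2-SVP and -3.0 kcal/mol at B3LYP-D3(BJ)/def2-TZVP and so changes by 0.3 kcal/mol.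

The count for this class covers 461 pairs built from 357 reactions: a pair's difference changes by a median of 0.4 kcal/mol, against 6.2 kcal/mol for a reaction energy alone, both as sizes; in eight pairs out of ten the change is 1.1 kcal/mol or less; 393 pairs can be ranked at B3LYP-D3(BJ)/def2-SVP, and at B3LYP-D3(BJ)/def2-TZVP the ranking is unchanged in 382, reversed in none and lost, as too close, in 11; that count includes this pair.

If the pair is a new one of this class, carry the difference at B3LYP-D3(BJ)/def2-SVP over unchanged; eight times out of ten the difference at B3LYP-D3(BJ)/def2-TZVP lies within 1.1 kcal/mol of that; the ranking is kept in 382 of 393 ranked pairs; the 0.4 kcal/mol of a difference compares with 6.2 kcal/mol for a reaction energy on its own: at least double; the 1.1 kcal/mol reflects how the differences scatter, not how accurate either level is.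

This pair's own difference changes by 0.3 kcal/mol between the two settings, within the rule's 1.1 kcal/mol; and the methyl member keeps the lower reaction energy from B3LYP-D3(BJ)/def2-SVP to B3LYP-D3(BJ)/def2-TZVP.

How often such an estimate holds was counted on some computed cases of the class; for further cases it may hold less often.

B3LYP-D3(BJ)/def2-TZVP puts the reaction energies too high: on the same geometries ωB97M-V/def2-TZVP gives -42.7 kcal/mol for the cyclopropyl member and -45.0 kcal/mol for the methyl member.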